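I start at the reactant end, where nothing has changed yet. Two separate molecules lie before me. One is `C[CH:9]=[O:8]`, with a methyl group and a hydrogen on C9 and a double bond from C9 to O8. The other is `N[CH:3]=[CH2:1]`, with the amino group on C3 and a methylene end at C1. The product is `C[C@H:9]1[O:8][C@@H:3](N)[CH2:1]1`. I read its ring atom by atom: C9, O8, C3, C1, and round to C9 again. That makes a ring of four atoms, three carbons and one oxygen.

I list what has to happen. C9-C1 forms. O8-C3 forms. C9-O8 drops to a single bond. C3-C1 drops to a single bond. Four bonds change, and the four reacting atoms close into a ring of four at the transition state.

Now my questions. Where do the atoms stand at the start of the stretch in which the bonds change? Do the two new bonds change together or one after the other? Where on the path does the transition state lie? How high is the barrier?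

I need two conventions before I read anything. For the bonds, by bond order is meant the Wiberg bond order in the IAO basis. For the energies, the level is B3LYP-D3(BJ)/def2-SVP in the gas phase and the energies are given in electronic energy, unless something else is named; a barrier is counted from the complex of the two partners.

I go to a point near the reactant end and look at the two gaps that have to close, the carbon-carbon one and the oxygen-carbon one. The calculation gives that at 4% of the stretch of the path in which the bonds change the electronic energy at B3LYP-D3(BJ)/def2-SVP in the gas phase is 9.0 kcal/mol above the complex of the two partners, with C9-C1 at 2.44 Å (bond order 0.10), O8-C3 at 2.75 Å (0.02).

I keep both numbers in mind and move on. The next thing to settle is the top of the path. What is its place in the stretch? According to the calculation, the transition state lies at 54% of the stretch of the path in which the bonds change. How high is it? At the level of the geometry the calculation gives a barrier of 39.1 kcal/mol in electronic energy above the complex of the two partners at B3LYP-D3(BJ)/def2-SVP in the gas phase. A second energy on the same geometry gives a barrier of 37.2 kcal/mol in electronic energy above the complex of the two partners at ωB97M-V/def2-TZVP//B3LYP-D3(BJ)/def2-SVP in the gas phase.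

Now I cross to the product side. I want to see the same two contacts again, each with its length and its bond order, and the energy that goes with them. The calculation finds that at 74% of the stretch of the path in which the bonds change the electronic energy at B3LYP-D3(BJ)/def2-SVP in the gas phase is 27.2 kcal/mol above the complex of the two partners, with C9-C1 at 1.56 Å (bond order 0.95), O8-C3 at 2.04 Å (0.52).

I set the two pairs of bond orders side by side in my head, one pair from each point. The reader can do the same. What is left is the question of sequence. Is there an order between the two ring-closing bonds? The calculation settles it: along the path C9-C1 changes before O8-C3.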